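Notes to self on `C[C@:7]1(c2c(F)c(F)c(F)c(F)c2F)[CH2:3][C:2](=O)[O:5]1>>C[C:7](c1c(F)c(F)c(F)c(F)c1F)=[O:5].O=[C:2]=[CH2:3]`. Start with what is drawn. The reactant `C[C@:7]1(c2c(F)c(F)c(F)c(F)c2F)[CH2:3][C:2](=O)[O:5]1` is a four-membered lactone ring. C7 carries a methyl group and a pentafluorophenyl group and is bonded to the ring oxygen O5 and to the methylene carbon C3. C2 is the ester carbonyl carbon, sitting between C3 and O5. In this step C3-C7 breaks and O5-C2 breaks. C7-O5 rises to a double bond, giving the ketone `CC(=O)c1c(F)c(F)c(F)c(F)c1F`. C3-C2 rises to a double bond, giving the ketene `C=C=O`.

The forecaster reasoned that the methyl group would help a developing positive character at C7 only mildly. It reasoned that the pentafluorophenyl group would work against such a cationic carbon, so that the step should stay close to a symmetrical four-center process. The forecaster judged such a process to be costly, since two sigma bonds would have to stretch while the pi bonds would be only partly formed. For the reaction energy, the forecaster thought that released ring energy and a new conjugated aryl ketone should be set against a lost ester carbonyl and two lost sigma bonds. It reasoned that ketene would be a high-energy fragment, so that the fragmentation should cost energy overall.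

Convention for what comes next: barriers are counted from the reactant at its lowest located minimum; unless something else is named they are given in electronic energy, in the gas phase, at ωB97M-V/def2-TZVP//B3LYP-D3(BJ)/def2-SVP. For the saddle point the calculation finds a barrier of 55.7 kcal/mol in electronic energy above the reactant at its lowest located minimum at ωB97M-V/def2-TZVP//B3LYP-D3(BJ)/def2-SVP in the gas phase. On the height of the barrier, the blind forecast of 52.0 kcal/mol for the barrier in electronic energy above the reactant at its lowest located minimum at ωB97M-V/def2-TZVP//B3LYP-D3(BJ)/def2-SVP in the gas phase lies 3.7 kcal/mol under the calculated value. The blind forecast of 17.0 kcal/mol for the reaction energy in electronic energy between the separate, relaxed molecules of the two sides at ωB97M-V/def2-TZVP//B3LYP-D3(BJ)/def2-SVP in the gas phase lies 12.2 kcal/mol under the calculated value.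

Now the same saddle point in other kinds of energy. Zero-point energy is the vibrational energy that a molecule keeps even in its lowest vibrational state. With that term included, going from electronic energy to electronic energy with zero-point energy at B3LYP-D3(BJ)/def2-SVP in the gas phase lowers the barrier, counted from the reactant at its lowest located minimum, by 3.0 kcal/mol. One kind further, going from electronic energy to enthalpy at B3LYP-D3(BJ)/def2-SVP in the gas phase lowers the barrier, counted from the reactant at its lowest located minimum, by 2.5 kcal/mol. Then comes a barrier of 52.5 kcal/mol in free energy (harmonic, 1 atm) above the reactant at its lowest located minimum at ωB97M-V/def2-TZVP//B3LYP-D3(BJ)/def2-SVP in the gas phase. Treating the low modes after Grimme yields a barrier of 52.4 kcal/mol in free energy (low modes after Grimme, 1 atm) above the reactant at its lowest located minimum at ωB97M-V/def2-TZVP//B3LYP-D3(BJ)/def2-SVP in the gas phase. Changing the standard state of the harmonic value leaves a barrier of 52.5 kcal/mol in free energy (harmonic, 1 M) above the reactant at its lowest located minimum at ωB97M-V/def2-TZVP//B3LYP-D3(BJ)/def2-SVP in the gas phase.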